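If I swap the methoxy group in `[CH2:3]=[CH:8]/[CH:6]=[CH:9]\OC` for chlorine, giving `C=C/C=C\Cl`, what happens when each diene meets `O=C1C=CCO1`?

One group changes, and it is the group on C9: the methoxy member has a methoxy group there, the chloro member a chlorine atom. Everything else stays the same, including the partner. Let us draw the reaction for the methoxy member: `CO/[CH:9]=[CH:6]\[CH:8]=[CH2:3].O=C1OC[CH:4]=[CH:5]1>>CO[C@@H:9]1[CH:6]=[CH:8][CH2:3][C@@H:4]2COC(=O)[C@H:5]12`. The diene runs C3, C8, C6, C9, and the double bond of the lactone joins C4 to C5, with C5 next to the carbonyl carbon. Two bonds form, C3-C4 and C9-C5, and the reacting atoms form a ring of six atoms. C8-C6 rises to a double bond, while C3-C8, C6-C9 and C4-C5 drop to single bonds. The group sits directly on an atom that gains a new bond, and C3 lies at the opposite end of the diene.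

That leaves three questions. How high is the barrier in each member? How do the two new bonds stand at each transition state? Where does each step end?

Take the barrier. For all the energies here, energies are given in electronic energy at ωB97M-V/def2-TZVP//B3LYP-D3(BJ)/def2-SVP in the gas phase, unless something else is named, and a barrier is counted from the separated molecules. Each member's transition state is the exo one; the endo paths are not compared here. In the calculation, going from the methoxy member to the chloro member raises the barrier in electronic energy above the separated molecules at ωB97M-V/def2-TZVP//B3LYP-D3(BJ)/def2-SVP in the gas phase by 6.4 kcal/mol, from 21.0 kcal/mol to 27.4 kcal/mol.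

Now the transition states, one bond at a time. The group stands on C9. The bond to ask about is C9-C5, the one that C9 itself makes. How long is it? C9-C5 at the transition state of the methoxy member, 2.46 Å, is longer than that bond at the transition state of the chloro member, 2.33 Å. How much of its bond order has it built? Here the bond orders are of Wiberg's kind, in the IAO basis, at B3LYP-D3(BJ)/def2-SVP. C9-C5 stands at 26% of its change in bond order at the transition state of the methoxy member, and C9-C5 stands at 31% of its change in bond order at the transition state of the chloro member.

Then comes C3-C4, at the opposite end of the diene from the group. The same two questions apply. C3-C4 at the transition state of the methoxy member, 2.03 Å, is shorter than that bond at the transition state of the chloro member, 2.18 Å. On bond order, the share of its change in bond order that C3-C4 has made at the transition state of the chloro member, 40%, is smaller than that at the transition state of the methoxy member, 50%.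

Now look inside each member, with the two new bonds side by side. For the methoxy member, C3-C4 at the transition state of the methoxy member, 2.03 Å, is shorter than C9-C5, 2.46 Å, and C3-C4 is further along than C9-C5 at the transition state of the methoxy member. For the chloro member, C3-C4 at the transition state of the chloro member, 2.18 Å, is shorter than C9-C5, 2.33 Å. Where do these saddle points sit on the path? The transition state is early in both members.

The products are `CO[C@@H]1C=CC[C@@H]2COC(=O)[C@@H]21` and `O=C1OC[C@H]2CC=C[C@@H](Cl)[C@@H]12`, each with a new six-membered ring fused to the lactone. For the step as a whole, the reaction energy in electronic energy between the separate, relaxed molecules of the two sides at ωB97M-V/def2-TZVP//B3LYP-D3(BJ)/def2-SVP in the gas phase for the methoxy member, -39.1 kcal/mol, is higher than that for the chloro member, -40.7 kcal/mol.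

And the C3-C4 distance at the transition state: does it go along with the barrier in this pair?

In this pair the lower barrier in electronic energy above the separated molecules at ωB97M-V/def2-TZVP//B3LYP-D3(BJ)/def2-SVP in the gas phase goes with the shorter C3-C4 distance at the transition state.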